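`C/[CH:14]=[C:13](/C)[C:5](=[O:4])[NH:3]O>>C[CH:14]([C:13](C)=[C:5]=[O:4])[NH:3]O` is the first reaction and `C[C:7](=O)[O:2][O:10][CH2:6][NH2:1]>>[O-:2][O+:10]=[CH2:6].C[C:7](=O)[NH2:1]` is the second reaction. Do their barriers keep their order and their distance from one another on the way from electronic energy to free energy?

I read both the way I read any scheme: who is bonded to whom at the start, and who at the end.

Begin with the first reaction and its starting material, `C/[CH:14]=[C:13](/C)[C:5](=[O:4])[NH:3]O`. It is an unsaturated hydroxamic acid. The carbonyl carbon C5 carries the oxygen O4 and the nitrogen N3, and N3 in turn carries a hydrogen and a hydroxyl group. On its other side C5 is joined to the alkene carbon C13, which bears a methyl group and is double-bonded to C14. C14 has one hydrogen and a methyl group of its own.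

What happens is a shift of the hydroxylamino group along the carbon chain. N3-C5 breaks, and the nitrogen leaves the carbonyl carbon. N3-C14 forms, and the nitrogen arrives at the outer alkene carbon with its hydrogen and its hydroxyl group still on it. The carbon skeleton adjusts around this move: C13-C14 drops to a single bond and C5-C13 rises to a double bond.

The product `C[CH:14]([C:13](C)=[C:5]=[O:4])[NH:3]O` is a ketene. C13, C5 and O4 stand in a row joined by two double bonds, and next to them C14 is now a saturated carbon bearing the hydroxylamino group. At the saddle point N3, C5, C13 and C14 form a four-membered ring, and O4 stands outside that ring. Every atom of the starting material is found again in this one product.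

The second reaction starts from `C[C:7](=O)[O:2][O:10][CH2:6][NH2:1]`, a peroxy ester of acetic acid. The acetyl carbon C7 holds a methyl group and a carbonyl oxygen and is bonded to O2. O2 is bonded to O10, O10 to the methylene carbon C6, and C6 bears the amino nitrogen N1. The chain thus runs from the acetyl group through the peroxide to an aminomethyl end.

C7-N1 forms, which puts the amino group on the acetyl carbon. C7-O2 breaks and C6-N1 breaks. C6-O10 rises to a double bond. The link between O2 and O10 is there at the start and at the end.

Two fragments come out. One is acetamide, `C[C:7](=O)[NH2:1]`. The other is the carbonyl oxide `[O-:2][O+:10]=[CH2:6]`, drawn with a formal positive charge on O10 and a formal negative charge on O2.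

Set side by side, the drawings have several things in common. In each, a nitrogen moves from one carbon to another within a single starting molecule and keeps its hydrogens on the way. In each, an acyl carbon is one end of that move, and a new double bond appears in what the nitrogen leaves.

The direction differs. In the first reaction the nitrogen departs from the acyl carbon and an amide-type bond is given up. In the second reaction the nitrogen arrives at the acyl carbon and an amide is made.

The functional groups differ too: an alkene and a hydroxylamino group in the first reaction, a peroxide and a plain amino group in the second. The bond count also differs. One bond forms and one breaks in the first reaction, while one forms and two break in the second.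

Sorted by what goes in and what comes out, the second reaction turns one molecule into two, the first reaction one into one; in neither is a hydrogen among the atoms whose bonds form or break.

All barriers here stand at ωB97M-V/def2-TZVP on geometries from B3LYP-D3(BJ)/def2-SVP in the gas phase; each barrier is counted from the minimum at the reactant end of the path. Zero-point and thermal terms come from the frequencies at B3LYP-D3(BJ)/def2-SVP, at 298.15 K. The first reaction's barrier in kcal/mol: electronic energy 51.9; with zero-point energy 50.7; enthalpy 50.2; free energy (harmonic, 1 atm) 51.4; free energy (low modes after Grimme, 1 M) 51.1. For the second reaction, in kcal/mol: 52.5 in electronic energy, 51.5 with zero-point energy, 51.2 as an enthalpy, 52.1 as a free energy (harmonic, 1 atm), 51.9 as a free energy (low modes after Grimme, 1 M).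

What does zero-point energy do to each barrier? In the calculation, zero-point energy shifts the first reaction's barrier by -1.2 kcal/mol and the second's by -1.0 kcal/mol: the two steps are about the same. Next in line, from enthalpy to free energy (harmonic, 1 atm) the first reaction's barrier shifts by +1.2 kcal/mol and the second's by +0.9 kcal/mol: the two steps are about the same.

How do the zero-point steps sit among other computed reactions of the same kind? Among the 5,363 computed reactions in which one molecule stays one the zero-point step has a median of -2.2 kcal/mol and its first and last tenth at -3.9 kcal/mol and -0.9 kcal/mol: the first reaction's, -1.2 kcal/mol, lies between these two tenths. -1.0 kcal/mol is the second reaction's zero-point step; the 1,588 computed reactions in which one molecule ends as more have a median of -4.2 kcal/mol, with the first tenth at -6.1 kcal/mol and the last at -2.3 kcal/mol: it lies above the last.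

The closing entry of each series is quoted at another standard state. A move of the standard state from 1 atm to 1 M changes neither free-energy barrier: one species goes in and one saddle point comes out in each reaction.

That brings back the opening question. Counted as the first reaction's barrier less the second's, the gap is -0.6 kcal/mol in electronic energy and -0.8 kcal/mol in free energy (low modes after Grimme, 1 M): it has moved by less than 1.0 kcal/mol. Seen against other pairs, this pair's two zero-point steps are about the same; in 66 of 100 pairs of this kind the zero-point step is the lower for the reaction whose molecule ends as more.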